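The step as drawn is `CO/[C:3](=[N:4]\C)[N-:2][N+:7]#[C:1]c1ccc(Cl)cc1>>CO[c:3]1[n:4](C)[c:1](-c2ccc(Cl)cc2)[n:7][n:2]1`. On the left, C1 carries a chlorophenyl ring and is tied by a triple bond to N7, which bears the positive charge. N7 is joined to N2, which bears the negative charge, and N2 is joined to C3. C3 holds a methoxy group and a double bond to N4, and N4 holds a methyl group. The two ends of this chain are therefore C1, with its chlorophenyl ring, and N4, with its methyl group. The molecule on the right holds a five-membered ring with three nitrogens in it.

As drawn, from left to right, this step is a ring closure of an N-imidoyl nitrile imine to a 4H-1,2,4-triazole.

One bond has to be made: C1-N4 forms, and nothing is drawn as breaking. The other changes lie in how the bonds of the chain are drawn. C1-N7 is triple on the left and a ring bond on the right, C3-N4 is double on the left and a ring bond on the right, and N2-C3 is single on the left and a ring bond on the right.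

That leaves several open questions. How wide is the gap between C1 and N4 at the transition state? How much of the new bond exists there, and where do the other three bonds stand? Does the charge shift at C1 and N4 on the way up? How high is the climb, and where does the step end?

The charges are IAO charges and the bond orders are of Wiberg's kind, in the IAO basis, at B3LYP-D3(BJ)/def2-SVP. The optimised saddle point has C1-N4 at 2.45 Å at the transition state, and the finished ring has C1-N4 at 1.39 Å at the product end of the path. The new bond stands at a bond order of 0.18 for C1-N4 at the transition state, and C1-N4 has covered 12% of the way to its product bond order. The saddle point is early. The other three bonds at that point show a bond order of 1.13 for N2-C3 at the transition state, a bond order of 2.19 for C1-N7 and a bond order of 1.64 for C3-N4.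

Next come the two atoms that are joining up. The carbon end has 0.09 e on C1 at the reactant end of the path and 0.16 e on C1 at the transition state. The nitrogen end shows -0.41 e on N4 at the reactant end of the path and -0.39 e on N4 at the transition state.

Now the height of the climb. Energies are given in electronic energy at ωB97M-V/def2-TZVP//B3LYP-D3(BJ)/def2-SVP in the gas phase and a barrier is counted from the minimum at the reactant end of the path, unless something else is named. The calculation arrives at a 4.7 kcal/mol barrier at ωB97M-V/def2-TZVP//B3LYP-D3(BJ)/def2-SVP in the gas phase, in electronic energy, above the minimum at the reactant end of the path. And with acetonitrile modelled around the molecule? At B3LYP-D3(BJ)/def2-SVP, in electronic energy, the SMD (solvation model based on density) continuum model of acetonitrile in place of the gas phase raises the barrier, counted from the reactant at its lowest located minimum, by 1.5 kcal/mol. Back in the gas phase, the step ends with a reaction energy of -58.8 kcal/mol at ωB97M-V/def2-TZVP//B3LYP-D3(BJ)/def2-SVP in the gas phase, in electronic energy, between the minima at the two ends of the path.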